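What barrier and what kind of transition state does the step `CS[C:1](=[S:3])[O:5][C@H:6](C#N)[CH2:8]C(F)(F)F>>CS[C:1]([SH:3])=[O:5].N#C/[CH:6]=[CH:8]\C(F)(F)F` have?

At first sight the forecaster thought that the thiocarbonyl sulfur S3 would reach back over a cyclic array to take H8 from C8.

As drawn, from left to right, this step is a Chugaev elimination.

The structures can be read before anything is estimated. In the reactant, C1 bears a methylsulfanyl group, a double bond to S3 and a single bond to O5. O5 is joined to C6, which carries the cyano group and one hydrogen. C6 is joined to C8, which carries the trifluoromethyl group, H8 and one further hydrogen. S3, C1, O5, C6, C8 and H8 make up the ring of six atoms at the transition state. H8-S3 forms, while H8-C8 and C6-O5 break. In the same step, C8-C6 rises to a double bond, O5-C1 rises to a double bond and C1-S3 drops to a single bond. The products are `CS[C:1](=[O:5])[SH:3]`, which holds the former H8 on S3, and the alkene `N#C/C=C\C(F)(F)F`.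

The forecaster then turned to the substituents. It reasoned that the cyano group on C6 would resist positive charge at C6 as C6-O5 loosens. It also reasoned that the trifluoromethyl group on C8 would make H8 acidic and would stabilise negative character at C8. Both groups were expected to pull the transition state away from ionization and toward transfer of H8. The forecaster pictured H8 shared almost equally between C8 and S3. It expected H8-C8 to be stretched beyond its normal length and H8-S3 to be still longer than in the product. For the barrier, the forecaster argued that a strong carbon-hydrogen link and a carbon-oxygen link would both have to be broken in one step. It thought that the new carbonyl would repay only part of that cost. From this the forecaster estimated a demanding barrier, and it expected a transition state neither early nor late but central.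

Turning to the calculation, what follows is electronic energy at ωB97X-D/def2-SVP on geometries from B3LYP-D3(BJ)/def2-SVP in the gas phase, with each barrier counted from the reactant at its lowest located minimum, wherever nothing else is named.

How high is the climb? Keeping the structures of the saddle point and of the minima on both sides as B3LYP-D3(BJ)/def2-SVP gave them, the barrier in electronic energy above the reactant at its lowest located minimum in the gas phase is 37.9 kcal/mol at B3LYP-D3(BJ)/def2-SVP, 38.0 kcal/mol at B3LYP-D3(BJ)/6-31G(d), 36.0 kcal/mol at B3LYP-D3(BJ)/def2-TZVP, 46.8 kcal/mol at M06-2X/def2-TZVP and 45.3 kcal/mol at ωB97X-D/def2-SVP. The blind forecast of 34.0 kcal/mol for the barrier in electronic energy above the reactant at its lowest located minimum at ωB97X-D/def2-SVP//B3LYP-D3(BJ)/def2-SVP in the gas phase came out 11.3 kcal/mol too low.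

The step as a whole comes with a reaction energy that comes to 15.2 kcal/mol in electronic energy between the separate, relaxed molecules of the two sides at ωB97X-D/def2-SVP//B3LYP-D3(BJ)/def2-SVP in the gas phase.

What does a surrounding continuum do? The barrier, counted from the reactant at its lowest located minimum, moves by 0.3 kcal/mol on the way from the gas phase into the SMD (solvation model based on density) continuum model of acetonitrile, at B3LYP-D3(BJ)/def2-SVP, in electronic energy: the two values count as about the same. The barrier, counted from the reactant at its lowest located minimum, moves by 0.1 kcal/mol on the way from the gas phase into the SMD (solvation model based on density) continuum model of toluene, at B3LYP-D3(BJ)/def2-SVP, in electronic energy: the two values count as about the same.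

Next comes the geometry of the crossing itself. The saddle point carries a single imaginary frequency of 545i cm-1, and the path has a single stage.

The carbon side of the moving hydrogen has H8-C8 at 1.10 Å at the reactant end of the path and H8-C8 at 1.24 Å at the transition state. The forecast of 1.36 Å for H8-C8 came out 0.12 Å too long.

The sulfur side has H8-S3 at 1.35 Å at the product end of the path and H8-S3 at 1.78 Å at the transition state. The forecast of 1.66 Å for H8-S3 came out 0.12 Å too short.

The link between the ester oxygen and the carbon bearing the cyano group shows C6-O5 at 1.43 Å at the reactant end of the path and C6-O5 at 2.02 Å at the transition state.

How is the motion over the saddle shared out? H8-S3 makes up 49% of the stretching of the three forming and breaking bonds in the imaginary mode, H8-C8 makes up 35% of the stretching of the three forming and breaking bonds in the imaginary mode, and C6-O5 makes up 16% of the stretching of the three forming and breaking bonds in the imaginary mode.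

Electronic structure is the last question, and its terms need defining: by bond order is meant the Wiberg bond order in the IAO basis, by charge the IAO charge, at B3LYP-D3(BJ)/def2-SVP.

The ester oxygen appears with O5 with a charge of -0.30 e at the reactant end of the path and O5 with a charge of -0.40 e at the transition state. The sulfur atom appears with S3 with a charge of -0.17 e at the reactant end of the path and S3 with a charge of -0.11 e at the transition state.

The bonds drawn as forming and breaking come to an H8-S3 bond order of 0.33, an H8-C8 bond order of 0.58 and a C6-O5 bond order of 0.35. Around the ring there are also a C8-C6 bond order of 1.25, an O5-C1 bond order of 1.46 and a C1-S3 bond order of 1.29.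

Two of these values can be set side by side: the bond order of C6-O5 at the transition state, 0.35, is smaller than that of H8-C8, 0.58. At the transition state, H8-C8 is less advanced than C6-O5.

How far has each bond come? H8-S3 stands at 34% of its change in bond order at the transition state; H8-C8 stands at 37% of its change in bond order; C6-O5 stands at 62% of its change in bond order. The three forming and breaking bonds have made 44% of their change in bond order on average. The blind forecast that the transition state would be central holds: the saddle point is central.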